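In `C[CH:8]=[N+:3]=[N-:1].CCOC(=O)[C:2]#[CH:9]>>CCOC(=O)[C:2]1=[CH:9][N:1]=[N:3][C@H:8]1C`, two bonds have to be made: C8-C2 and N1-C9. Bonds already present change as well. C8-N3 drops to a single bond, and C2-C9 is drawn triple on the left and double on the right. N3-N1 is drawn double on both sides of the arrow, so the drawing alone leaves open what happens to it on the way.

As drawn, from left to right, this step is a 1,3-dipolar cycloaddition of a diazo compound to an alkyne.

Which atoms carry what? Partner A is `C[CH:8]=[N+:3]=[N-:1]`, which bears N1, N3 and C8, and partner B is `[CH:9]#[C:2]C(=O)OCC`, which bears C2 and C9. C8 bears a methyl group and a hydrogen, C2 bears the ester group, and C9 bears a hydrogen. The new bonds therefore tie the methyl-bearing carbon to the ester-bearing carbon and the end nitrogen to the hydrogen-bearing carbon. The product is a ring of five atoms: C2, C9, N1, N3 and C8. Two questions follow from this drawing. Does one new bond run ahead of the other, and which partner supplies the electrons?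

How close have the reacting atoms come at the saddle point? The optimised structure has C8-C2 at 2.31 Å and N1-C9 at 2.22 Å at the transition state. The path ends with C8-C2 measuring 1.50 Å at the product end of the path and N1-C9 measuring 1.42 Å.

Lengths alone do not say how much bonding is present, so bond orders come next. By bond order is meant the Wiberg bond order in the IAO basis, by charge the IAO charge, at B3LYP-D3(BJ)/def2-SVP. In the calculation, the bond order of C8-C2 at the transition state, 0.26, and that of N1-C9, 0.30, are about the same. C8-C2 has made 25% of its change in bond order at the transition state, and N1-C9 has made 26% of its change in bond order. That settles the first question: at the transition state, N1-C9 and C8-C2 are about equally far along.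

What has happened meanwhile to the bonds that were there from the start? The same structure holds a C8-N3 bond order of 1.33 at the transition state, a C2-C9 bond order of 2.51 and an N3-N1 bond order of 2.26.

Where does this point lie between the two ends, and is there anything in between? On average the two forming bonds stand at 25% of their change in bond order, and the transition state is early. Along the whole route, the path runs in one stage.

Now the electrons. Which way does charge travel between the two molecules? In the calculation, partner A has given up 0.17 e of charge at the transition state, and partner B has taken up 0.17 e of charge at the transition state. The frontier orbitals give the matching view from the separated molecules: the gap from the HOMO of partner A to the LUMO of partner B at B3LYP-D3(BJ)/def2-SVP, 4.3 eV, is smaller than the gap from the HOMO of partner B to the LUMO of partner A at B3LYP-D3(BJ)/def2-SVP, 6.6 eV.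

The last questions concern energy. Unless something else is named, an energy here is an electronic energy at PBE0-D3(BJ)/def2-SVP on geometries from B3LYP-D3(BJ)/def2-SVP in the gas phase and a barrier is counted from the separated molecules. What does it cost to bend each molecule into its shape at the saddle point? Here, the electronic distortion energy of partner B at B3LYP-D3(BJ)/def2-SVP in the gas phase, 8.5 kcal/mol, is smaller than that of partner A, 15.5 kcal/mol. Set against that cost is an electronic interaction energy of -18.6 kcal/mol between the two distorted partners at the transition state at B3LYP-D3(BJ)/def2-SVP in the gas phase.

How high is the pass, then? The calculation gives a barrier of 4.5 kcal/mol above the separated molecules, in electronic energy at PBE0-D3(BJ)/def2-SVP//B3LYP-D3(BJ)/def2-SVP in the gas phase.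

And where does the step end? Its end point lies at a -71.2 kcal/mol reaction energy between the separate, relaxed molecules of the two sides, in electronic energy at PBE0-D3(BJ)/def2-SVP//B3LYP-D3(BJ)/def2-SVP in the gas phase. On the same geometries the more reliable ωB97M-V/def2-TZVP gives this step a barrier of 8.8 kcal/mol and a reaction energy of -64.6 kcal/mol.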